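Start with the groups on the reacting atoms, which you can read straight off the drawing: `C[CH:3](O)[CH:8](C(N)[C:7](N)=[O:4])[OH:9]>>C[CH:3](O)[C:7](N)(C(N)[CH:8]=[O:9])[OH:4]`. A carbon-carbon bond forms, a hydrogen-oxygen bond forms, a carbon-carbon bond breaks, a hydrogen-oxygen bond breaks, a carbon-oxygen single bond becomes a double bond and a carbon-oxygen double bond becomes a single bond: this step and the other members of its class, steps that start from one molecule, taken from two public data sets and computed anew, share this pattern of bonds. In the steps of one class the same bonds change and the same ones share an atom; the members have at most 10 non-hydrogen atoms.

What is the reactant? It is a chain of five carbons, with a primary amide at one end and a methyl group at the other. C7 is the amide carbon: it carries an amino group, the double bond to O4, and a link to a carbon that bears a second amino group and one hydrogen. That carbon also joins C8, so C7 and C8 stand one carbon apart. C8 carries one hydrogen and the hydroxyl group O9-H9, and it is bonded to C3. C3 carries one hydrogen, a hydroxyl group of its own and the methyl group.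

Now, what changes around these atoms? C8-C3 breaks and C3-C7 forms, which takes C3 from C8 to C7, across the carbon between them. And where does H9 go? O9-H9 breaks and O4-H9 forms, from one oxygen to the other. C8-O9 rises to a double bond, and C7-O4 drops to a single bond. At the saddle point, C3, C7, O4, H9, O9 and C8 form a ring of six atoms.

What is new in the product? C8 is now an aldehyde carbon, and C7 bears C3, an amino group and the hydroxyl group O4-H9 on single bonds.

On geometries from B3LYP-D3(BJ)/def2-SVP throughout: electronic energies in the gas phase, with barriers from the minimum at the reactant end of the path. 72.4 kcal/mol at B3LYP-D3(BJ)/def2-SVP, 79.2 kcal/mol at ωB97M-V/def2-TZVP: this step's barrier moves by +6.8 kcal/mol between the two. That move has a median of +4.3 kcal/mol in its class (178 steps computed alike) and runs from +1.9 kcal/mol to +7.0 kcal/mol in eight of ten: this step lies inside that span. Take the barrier at B3LYP-D3(BJ)/def2-SVP of a next step computed alike and add the median of its class; the barrier at ωB97M-V/def2-TZVP should lie within 2.7 kcal/mol of that: eight of ten or more of the counted steps lay inside. If nothing is added, this step's barrier at B3LYP-D3(BJ)/def2-SVP is 6.8 kcal/mol off the one at ωB97M-V/def2-TZVP; adding the median gives 76.7 kcal/mol and leaves 2.5 kcal/mol: within the allowance. This step is itself among the 178 steps counted.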